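Start from boron on the left side of `C[B:3](C)[CH2:8]/[CH:6]=[CH:1]\c1cccc(F)c1>>C[B:3](C)[C@@H:1](c1cccc(F)c1)[CH:6]=[CH2:8]`: B3 carries two methyl groups and the methylene carbon C8. Next to C8 stands C6, one end of a carbon-carbon double bond. The other end of that double bond, C1, bears a benzene ring with a fluorine meta to the point of attachment. C6 and C1 each carry one hydrogen, and the double bond is drawn Z, with C8 and the ring on the same side. As drawn, from left to right, this step is a 1,3-borotropic shift of an allylboron compound.

Reactant and product hold the same atoms, so the whole change lies in which carbon holds boron and where the double bond stands. Three carbons take part, C8, C6 and C1, as an unbranched chain with B3 joined at the C8 end. The B3-C8 bond breaks, and B3-C1, a new bond, forms at the opposite end of the chain. In the same step, C6-C1 drops to a single bond and C8-C6 rises to a double bond. The hydrogens keep their places: two on C8, one on C6, one on C1. The two methyl groups remain on B3, and the fluorinated ring remains on C1.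

In the product, C1 bears B3, the ring, a vinyl group and one hydrogen. Those are four different groups, so C1 is a new stereocentre, drawn as one enantiomer. C8 is now the methylene end of a terminal double bond, and B3 again has three carbon neighbours.

Counted from the reactant at its lowest located minimum; in this class one molecule passes through the saddle point; all at B3LYP-D3(BJ)/def2-SVP, geometries and harmonic frequencies too, as an ideal gas at 298.15 K and 1 atm. From electronic to Gibbs free energy a barrier adds three changes: zero-point energy, thermal enthalpy, and entropy times minus the temperature. The barrier goes from 16.9 kcal/mol in electronic energy to 21.0 kcal/mol in free energy: by +4.1 kcal/mol. One molecule keeps its translation and nearly all its rotation: the entropy term alone comes to +4.0 kcal/mol. In the 131 reactions counted for this class the median correction is +2.8 kcal/mol, four in five from +1.4 kcal/mol to +4.1 kcal/mol; here it lies at the upper end of that range. Adding 2.8 kcal/mol to the electronic barrier of each of these reactions gave the one in free energy to within 1.4 kcal/mol in at least four cases in five: the margin to keep. Here: 19.7 kcal/mol by the sum, 21.0 kcal/mol by the calculation: 1.3 kcal/mol apart, inside the margin.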